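How far along its path does the saddle point of this step lie, and does it go with the other steps of its class?

Let us start with the bonds that have to be made and broken, reading them off the reaction as drawn: `[CH:2]#[N+:8][NH-:9].C[Si](C)(C)O[CH:5]=[CH2:4]>>C[Si](C)(C)O[C@@H:5]1[NH:9][N:8]=[CH:2][CH2:4]1`. Two bonds form, C2-C4 and N9-C5. None breaks outright. C2-N8, a triple bond on the left, drops to a double bond. C4-C5 drops to a single bond.

As drawn, from left to right, this step is a 1,3-dipolar cycloaddition of a nitrile imine to an alkene.

Now take the molecules one at a time. On the left stands `[CH:2]#[N+:8][NH-:9]`, a chain of three heavy atoms: C2, N8 and N9. C2 carries one hydrogen and is tied to N8 by the triple bond. N8 bears the formal positive charge. N9 bears the formal negative charge and carries one hydrogen. Those two hydrogens are the only substituents on the chain.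

Its partner is `[CH2:4]=[CH:5]O[Si](C)(C)C`, with its double bond between C4 and C5. C4 is a methylene end. C5 carries one hydrogen and an oxygen, and that oxygen carries a trimethylsilyl group. Of all the reacting atoms, C5 alone bears a group beyond hydrogen, and the silicon stands two bonds away from it.

Now bring the two molecules to each other. The carbon end of the chain, C2, meets the methylene end, C4, and the nitrogen end, N9, meets C5, the carbon with the oxygen on it. At the saddle point the reacting atoms C2, N8, N9, C5 and C4 form a ring of five atoms.

The product is `C[Si](C)(C)O[C@H:5]1[CH2:4][CH:2]=[N:8][NH:9]1`, a ring of five atoms, running C5, N9, N8, C2, C4 and back to C5. The formal charges are gone. N8 is joined to C2 by the double bond, and N9 keeps its hydrogen and stands between N8 and C5. C4 is a methylene group between C2 and C5, and C5 keeps its hydrogen and the silyl-bearing oxygen.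

The path was followed from the saddle point down to both ends. The question is how far C2-C4 and N9-C5 have come at that saddle point.

How far a bond has come means the share that it has made of its change in Wiberg bond order between the path's two ends; energies are electronic, at B3LYP-D3(BJ)/def2-SVP, in the gas phase, counted from the complex of the two partners. The step has a barrier of 11.3 kcal/mol and a reaction energy of -58.9 kcal/mol. At the saddle point C2-C4 measures 2.22 Å (bond order 0.30) and N9-C5 measures 2.66 Å (bond order 0.14). At the saddle point the two forming bonds have come 22% of their way on the mean; its class, 273 steps computed alike, has a median of 23%, with eight of ten from 19% to 26%: this step lies inside that span. Of these steps the half with a reaction energy of -56.0 kcal/mol or under has its saddle points at a median of 22%, the other half at 25%: in this class the bonds have come less far at the saddle points of the more downhill steps; this step is of the more downhill half. Its class beside two others computed alike, in the order of their median reaction energies; each gives that median and the median of how far the bonds have come at the saddle points: this step's class, 273 steps: -56.0 kcal/mol, 23%; a Wolff rearrangement, 90 steps: -23.2 kcal/mol, 40%; a Chugaev elimination, 42 steps: +2.6 kcal/mol, 45%. A next step of this step's class has 4 points to allow for around the class's median: eight of ten or more of its steps keep within that; less far the more downhill that next step is. At the more reliable ωB97M-V/def2-TZVP the median reaction energy for the Wolff rearrangement would be about -33 kcal/mol in place of -23.2 kcal/mol.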